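`Fc1c(F)c(F)c(/[CH:5]=[CH:9]\[O:4][CH2:3][C:1]#[CH:2])c(F)c1F`

How high is the barrier of the rearrangement drawn below, and how does that number depend on where the count starts and on the level of theory?

C5 carries the pentafluorophenyl ring and is double-bonded to C9. C9 bears O4, which links through the methylene carbon C3 to the alkyne carbon C1, and C2 is the terminal alkyne carbon. The step as drawn is `Fc1c(F)c(F)c(/[CH:5]=[CH:9]\[O:4][CH2:3][C:1]#[CH:2])c(F)c1F>>Fc1c(F)c(F)c([C@@H:5]([CH:2]=[C:1]=[CH2:3])[CH:9]=[O:4])c(F)c1F`.

The step drawn here, read from left to right, is a propargyl Claisen-type [3,3]-sigmatropic rearrangement to an allene.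

In it, C5-C2 forms and O4-C3 breaks. C9-O4 rises to a double bond and C5-C9 drops to a single bond. C3-C1 rises to a double bond and C1-C2 goes from a triple to a double bond. At the transition state the reacting atoms form a ring of six atoms.

The forecaster expected a clearly exothermic step because the carbonyl group formed at C9 should be strong. It expected the gain to be smaller than in an all-alkene case because an allene should be less stable than an isolated alkene. The forecaster reasoned that the pentafluorophenyl ring would pull electron density from C5 and slightly raise the barrier. It reasoned that the linear alkyne would have to bend in the transition state and add further to the barrier.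

Throughout, energies are given in electronic energy at ωB97M-V/def2-TZVP//B3LYP-D3(BJ)/def2-SVP in the gas phase, unless something else is named, and a barrier is counted from the reactant at its lowest located minimum. The calculation places the saddle point at a barrier of 34.8 kcal/mol in electronic energy above the reactant at its lowest located minimum at ωB97M-V/def2-TZVP//B3LYP-D3(BJ)/def2-SVP in the gas phase. The blind forecast of 32.0 kcal/mol for the barrier in electronic energy above the reactant at its lowest located minimum at ωB97M-V/def2-TZVP//B3LYP-D3(BJ)/def2-SVP in the gas phase lies 2.8 kcal/mol under the calculated value.

The path also has a starting point of its own, the minimum at its reactant end. From there the climb comes to a barrier of 34.8 kcal/mol in electronic energy above the minimum at the reactant end of the path at ωB97M-V/def2-TZVP//B3LYP-D3(BJ)/def2-SVP in the gas phase.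

Next comes the level of theory, on unchanged geometries. The barrier in electronic energy above the reactant at its lowest located minimum in the gas phase, always with the saddle point and the minima on both sides as optimised at B3LYP-D3(BJ)/def2-SVP, comes to 28.9 kcal/mol at B3LYP-D3(BJ)/def2-SVP, 30.7 kcal/mol at B3LYP/6-31G(d), 26.4 kcal/mol at B3LYP-D3(BJ)/6-31G(d) and 34.8 kcal/mol at ωB97M-V/def2-TZVP. Against the geometry's own level, going from B3LYP-D3(BJ)/def2-SVP to B3LYP/6-31G(d)//B3LYP-D3(BJ)/def2-SVP, in electronic energy in the gas phase, raises the barrier, counted from the reactant at its lowest located minimum, by 1.8 kcal/mol. In the second comparison, going from B3LYP-D3(BJ)/def2-SVP to B3LYP-D3(BJ)/6-31G(d)//B3LYP-D3(BJ)/def2-SVP, in electronic energy in the gas phase, lowers the barrier, counted from the reactant at its lowest located minimum, by 2.5 kcal/mol.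

What remains is where the step leads. The path ends at a reaction energy of -17.8 kcal/mol in electronic energy between the minima at the two ends of the path at ωB97M-V/def2-TZVP//B3LYP-D3(BJ)/def2-SVP in the gas phase. The geometry's own level gives a reaction energy of -19.2 kcal/mol in electronic energy between the minima at the two ends of the path at B3LYP-D3(BJ)/def2-SVP in the gas phase. The separated molecules show a reaction energy of -20.7 kcal/mol in electronic energy between the separate, relaxed molecules of the two sides at ωB97M-V/def2-TZVP//B3LYP-D3(BJ)/def2-SVP in the gas phase. On the energy of the whole step, the blind forecast of -15.0 kcal/mol for the reaction energy in electronic energy between the separate, relaxed molecules of the two sides at ωB97M-V/def2-TZVP//B3LYP-D3(BJ)/def2-SVP in the gas phase lies 5.7 kcal/mol over the calculated value.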